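`N#Cc1ccc([N:9]=[N+:8]=[N-:7])cc1.C[CH:2]=[CH2:5]>>C[C@H:2]1[N:7]=[N:8][N:9](c2ccc(C#N)cc2)[CH2:5]1`

`Cc1ccc([N:9]=[N+:8]=[N-:7])cc1.C[CH:2]=[CH2:5]>>Cc1ccc([N:9]2[N:8]=[N:7][C@@H:2](C)[CH2:5]2)cc1`

The two reactions shown share their class: either one, taken from left to right as drawn, is a 1,3-dipolar cycloaddition of an azide to an alkene.

The 4-cyanophenyl member and the 4-methylphenyl member share their alkene and their azide chain. On the left-hand side of each stand two molecules: propene, with C2 carrying the methyl group and C5 as the methylene end, and an aryl azide, with the chain N9, N8, N7 attached to the aromatic ring through N9. On that side N8 carries a positive formal charge and N7 a negative one. On the right-hand side of each stands one molecule with a new ring of five atoms: N9, N8, N7, C2 and C5. It has no formal charges. Two bonds are new there: N9-C5 and N7-C2. As drawn, no link between two atoms is gone, but C5-C2 drops to a single bond, and so does N9-N8. One group is changed: the aryl group on N9 is 4-cyanophenyl in one member and 4-methylphenyl in the other. On both sides that aryl group sits directly on N9, an atom whose bonds change. The cyano group and the aryl methyl group that tell the members apart stand further off, on the ring carbon opposite the one bonded to N9.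

Structures are not part of the comparison: reactants and products are the gas-phase ones in both media; reaction energies are ranked with their signs, the more negative being the lower, and not ranked at 1.0 kcal/mol or less apart; what is compared throughout is the electronic reaction energy at B3LYP-D3(BJ)/def2-SVP; either member's reaction energy is a difference between the separate, relaxed molecules of the two sides: right-hand side less left-hand side.

In the gas phase, -30.4 kcal/mol is computed as the reaction energy of the 4-cyanophenyl member, -28.8 kcal/mol as that of the 4-methylphenyl member; the difference comes to 1.6 kcal/mol, and the lower value belongs to the 4-cyanophenyl member.

In a conductor-like polarizable continuum model of toluene the reaction energy of the 4-cyanophenyl member is -31.6 kcal/mol and that of the 4-methylphenyl member -29.9 kcal/mol: the 4-cyanophenyl member is lower in reaction energy by 1.7 kcal/mol.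

Run the 4-methylphenyl member's reaction forwards and the 4-cyanophenyl member's backwards, on paper: the energy of that exchange is the 4-methylphenyl member's reaction energy less the 4-cyanophenyl member's.

The step from the gas phase to the conductor-like model of toluene changes the reaction energy of the 4-cyanophenyl member by -1.2 kcal/mol and that of the 4-methylphenyl member by -1.1 kcal/mol: the difference goes from +1.6 kcal/mol to +1.7 kcal/mol, a change of 0.1 kcal/mol.

For this class the count runs over 837 pairs, which draw on 758 reactions: one reaction energy shifts by 0.5 kcal/mol and a pair's difference by 0.3 kcal/mol (median sizes); in eight pairs out of ten the difference changes by 0.7 kcal/mol at most; of 574 pairs with a lower member in the gas phase, that member is still the lower in the conductor-like model of toluene in 541, the other one in none, and the call is too close in 33; the pairs counted for the class include this pair.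

On a further pair from this class, estimate the difference in the conductor-like model of toluene by the one in the gas phase; eight times out of ten the two lie within 0.7 kcal/mol; the lower member stays the lower in 541 of 574 pairs that can be ranked; for a single reaction energy the median shift is 0.5 kcal/mol: above a difference's 0.3 kcal/mol, yet under twice that; whether the continuum model is right in itself, these counts do not say.

Carried over unchanged, this pair's difference would be off by 0.1 kcal/mol, within the 0.7 kcal/mol allowed; in the gas phase as in the conductor-like model of toluene, the lower reaction energy belongs to the 4-cyanophenyl member.

How often such an estimate holds was counted on some computed cases of the class; for further cases it may hold less often.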